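Student: What does this step come to between its two sides: `C1COC(C[C:2]#[CH:9])O1.C[S:7][OH:4]>>C[S@@:7](/[CH:9]=[CH:2]/CC1OCCO1)=[O:4]`?

Tutor: C2-H4 and C9-S7 have to be made, and O4-H4 has to be broken. As drawn, from left to right, this step is a syn addition of a sulfenic acid to an alkyne over five centres, giving the vinyl sulfoxide. On the left stands the alkyne `[CH:9]#[C:2]CC1OCCO1`, whose triple bond is C2-C9, with C9 as its terminal carbon. From C2 a methylene group leads to a dioxolane ring of five atoms, two of them oxygen, and that methylene is attached to the ring carbon between the two oxygens. Its partner is the sulfenic acid `C[S:7][OH:4]`, in which a methyl group sits on S7 and H4 sits on O4. On the right stands a single molecule, the vinyl sulfoxide `C[S@:7](=[O:4])/[CH:9]=[CH:2]/CC1OCCO1`. The terminal carbon C9 has taken the sulfur, and the internal carbon C2 has taken the hydrogen H4. C2-C9 is drawn as a double bond on this side. The sulfur-oxygen bond, drawn single in the acid, is drawn double in the sulfoxide, and S7 is a stereocentre as drawn. Across the new double bond S7 and H4 stand cis, and the methylene group stands trans to S7.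

A single level serves throughout, B3LYP-D3(BJ)/def2-SVP in the gas phase, for geometries and harmonic frequencies too; throughout this class two molecules become one; each reaction energy is the difference between the separate, relaxed molecules of the two sides: what the product side has, less what the reactant side has; free energies are for ideal gases at 298.15 K, each species at 1 atm. For this step the calculation gives a reaction energy of -27.4 kcal/mol in electronic energy and of -11.6 kcal/mol in free energy: its correction is +15.8 kcal/mol. By itself the entropy term is +13.6 kcal/mol: of two molecules' translation and rotation only one molecule's is left in the product; the remaining +2.2 kcal/mol of the correction comes from zero-point energy and thermal enthalpy. Over all 22,021 computed steps in which two molecules become one, whatever their class, none larger than 28 non-hydrogen atoms, the median of the corrections is +18.1 kcal/mol and four in five fall between +16.1 kcal/mol and +19.7 kcal/mol; where no class is known, add 18.1 kcal/mol to the electronic reaction energy and keep a margin of 2.0 kcal/mol. That margin comes from the classes counted, most of them cycloadditions, and does not hold for every class: many steps that join two molecules add only about 15 kcal/mol. Within the class, over 289 counted steps, the correction has its median at +15.2 kcal/mol; +14.0 kcal/mol to +16.5 kcal/mol holds four of five; this step's own correction lies inside that range. Knowing the class sharpens the estimate: add 15.2 kcal/mol to the electronic reaction energy of a further step to reach the one in free energy, margin 1.3 kcal/mol, that range's farthest reach from its median; the margins told here describe the correction's spread, not the reaction energy's accuracy. For this step the count of molecules alone leads to -9.3 kcal/mol, the calculation to -11.6 kcal/mol: a gap of 2.3 kcal/mol, outside the count's margin of 2.0 kcal/mol. By the class's rule the estimate is -27.4 kcal/mol plus 15.2 kcal/mol, or -12.2 kcal/mol: a gap of 0.6 kcal/mol to the computed -11.6 kcal/mol, inside that rule's margin of 1.3 kcal/mol; the nearer estimate is the class's.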